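What can a forecaster see here, and what stays hidden from it? Every energy and every length of the calculation stays hidden. What lies open is the reaction as drawn: `C[CH:1]=[N+:8]=[N-:3].CN(C)C(=O)[C:4]#[CH:2]>>CN(C)C(=O)[C:4]1=[CH:2][N:3]=[N:8][C@@H:1]1C`.

As drawn, from left to right, this step is a 1,3-dipolar cycloaddition of a diazo compound to an alkyne.

Partner A is `C[CH:1]=[N+:8]=[N-:3]`, which bears C1, N3 and N8, and partner B is `[CH:2]#[C:4]C(=O)N(C)C`, which bears C2 and C4. C1 bears the methyl group and one hydrogen, and it is joined to N8, which is joined in turn to the end nitrogen N3. C4 bears the dimethylamide group and is triply bonded to C2, which carries a hydrogen. Two bonds must form, C1-C4 and N3-C2, and a ring of five atoms closes in the product: C1, C4, C2, N3 and N8. Three questions stand open at this point: how high the saddle point stands, how long the two forming bonds are at that point, and where on the path it lies.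

From the structures alone, the forecaster mistakenly reasoned that the amide would make C4 the more electrophilic end of the alkyne, when that end is in fact the far carbon, C2. It reasoned that C1 would be the nucleophilic end of the dipole. The forecaster expected C1-C4 to be the more developed bond at the transition state, and it expected N3-C2 to trail clearly, with the longer distance of the two. The forecaster judged the terminal alkyne with its weakly activating amide a partner of limited reactivity, and it expected a barrier like those of other diazo additions to activated alkynes. The forecaster expected an early transition state, since both forming bonds should still be long next to their product values and the alkyne should be only slightly distorted.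

Is there a single saddle point between the two sides at all? The optimised structure has a single imaginary frequency of 433i cm-1, and along the path the bonds change in one stage.

How high does that saddle point stand? A height means nothing until its terms are fixed: unless the sentence names something else, read every energy as electronic energy at ωB97M-V/def2-TZVP on geometries from B3LYP-D3(BJ)/def2-SVP in the gas phase and every barrier as measured from the separated molecules. On the geometries optimised at B3LYP-D3(BJ)/def2-SVP, the saddle point's and those of the minima on both sides, the barrier in electronic energy above the separated molecules in the gas phase comes to 6.1 kcal/mol at B3LYP-D3(BJ)/def2-SVP, 4.9 kcal/mol at B3LYP-D3(BJ)/6-31G(d), 9.2 kcal/mol at M06-2X/6-311+G(d,p), 10.1 kcal/mol at ωB97X-D/6-311+G(d,p) and 9.5 kcal/mol at ωB97M-V/def2-TZVP. The blind forecast of 14.0 kcal/mol for the barrier in electronic energy above the separated molecules at ωB97M-V/def2-TZVP//B3LYP-D3(BJ)/def2-SVP in the gas phase came out 4.5 kcal/mol too high.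

What does it take to bend each partner into the shape it has at the saddle point? The electronic distortion energy of partner A at B3LYP-D3(BJ)/def2-SVP in the gas phase, 15.8 kcal/mol, is larger than that of partner B, 8.9 kcal/mol. And what do the bent partners offer each other once they meet? The calculation has an electronic interaction energy of -18.5 kcal/mol between the two distorted partners at the transition state at B3LYP-D3(BJ)/def2-SVP in the gas phase. The other end of the path has its own figure, a -60.3 kcal/mol reaction energy between the separate, relaxed molecules of the two sides, in electronic energy at ωB97M-V/def2-TZVP//B3LYP-D3(BJ)/def2-SVP in the gas phase.

Now the geometry, one forming bond at a time. The optimised saddle point has a C1-C4 distance of 2.30 Å at the transition state. The forecast of 2.20 Å for C1-C4 came out 0.10 Å too short, which counts as a hit.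

Across the ring, the same structure shows an N3-C2 distance of 2.24 Å. The forecast of 2.70 Å for N3-C2 came out 0.46 Å too long.

Lengths leave one question open, and it calls for a definition: the bond orders are of Wiberg's kind, in the IAO basis, at B3LYP-D3(BJ)/def2-SVP. At the saddle point the two forming bonds carry a C1-C4 bond order of 0.27 at the transition state and an N3-C2 bond order of 0.29. What do those figures amount to, measured against the whole change from one end of the path to the other? C1-C4 has made 26% of its change in bond order, and N3-C2 has made 25% of its change in bond order. The guess that N3-C2 would trail clearly, with the longer distance, does not hold: that bond is slightly shorter than C1-C4 and about as far along. On average the two forming bonds stand at 26% of their change in bond order. The blind forecast that the transition state would be early holds: this is an early transition state.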